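`Fc1c(F)c(F)c([C@@:3]23[CH:5]=[CH:6][C@@H:4]([CH:8]=[CH:11]2)[CH2:7][CH2:1]3)c(F)c1F`

C3-C1 and C4-C7 are the bonds to look at in the step `Fc1c(F)c(F)c([C@@:3]23[CH:5]=[CH:6][C@@H:4]([CH:8]=[CH:11]2)[CH2:7][CH2:1]3)c(F)c1F>>Fc1c(F)c(F)c(-[c:3]2[cH:5][cH:6][cH:4][cH:8][cH:11]2)c(F)c1F.[CH2:7]=[CH2:1]`.

As drawn, from left to right, this step is a retro-Diels-Alder loss of an alkene from a bicyclooctadiene to an arene.

On the left stands one molecule: a bicyclic hydrocarbon core with three two-carbon bridges between two bridgehead carbons, and a pentafluorophenyl group on one of those bridgeheads. Two of the bridges are drawn with a double bond each, and the third is saturated. C3 is the bridgehead that bears the pentafluorophenyl group, and C4 is the bridgehead that bears a hydrogen. The pentafluorophenyl group has a fluorine on each of its ring carbons except the one bonded to C3. C1 and C7 make up the saturated bridge, each a methylene carbon with two hydrogens; C1 is bonded to C3, and C7 is bonded to C4. On the right stand two molecules: a pentafluorobiphenyl, in which a phenyl ring is joined to the pentafluorophenyl group, and ethene. The drawing joins no two atoms that were apart on the left. C3-C1 breaks and C4-C7 breaks, which releases the two methylene carbons as ethene, and C7-C1 rises to a double bond. C3, C5, C6, C4, C8 and C11 make up the phenyl ring on the right. C5-C6 and C8-C11, drawn double on the left, become bonds of that ring, as do C3-C5, C3-C11, C6-C4 and C4-C8, drawn single on the left.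

The class is one in which one molecule becomes two; both reaction energies are differences between the separate, relaxed molecules of the two sides, product side less reactant side; energies, geometries and harmonic frequencies alike come from B3LYP-D3(BJ)/def2-SVP, gas phase. This step's reaction energy is -7.6 kcal/mol in electronic energy and -11.7 kcal/mol with zero-point energy: a correction of -4.1 kcal/mol. The correction is a change in zero-point energy, the energy that every vibration keeps even at absolute zero: two molecules made from one have fewer vibrations together than the one had. For the 8,144 computed steps of whatever class in which one molecule becomes two, the largest with 24 non-hydrogen atoms, -3.8 kcal/mol is the median correction, and from -5.0 kcal/mol to -2.4 kcal/mol lie four in five; a step of an unknown class can go by this: take 3.8 kcal/mol off its electronic reaction energy, give or take 1.4 kcal/mol. -4.4 kcal/mol is the median correction of 149 counted steps of this one class; four in five of them lie from -4.9 kcal/mol to -3.6 kcal/mol; this step's own correction lies inside that range. With the class known, take 4.4 kcal/mol off a further step's electronic reaction energy to get the one with zero-point energy, with a margin of 0.8 kcal/mol, as far as that range reaches from the median; the two margins come from how far the corrections scatter; the error of the level itself is in neither. On this step, by the count of molecules alone, -7.6 kcal/mol less 3.8 kcal/mol gives -11.4 kcal/mol, 0.3 kcal/mol from the computed -11.7 kcal/mol: inside the count's margin of 1.4 kcal/mol. With the class known, -7.6 kcal/mol less 4.4 kcal/mol comes to -12.0 kcal/mol, which leaves 0.3 kcal/mol to the computed -11.7 kcal/mol, inside the class's margin of 0.8 kcal/mol; here the two rules come equally near.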